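Look with me at this reaction as it is drawn: `CN(C)C(=O)c1ccc(-[c:2]2[n:1][s:3][c:4](=O)[o:7]2)cc1>>CN(C)C(=O)c1ccc([C:2]#[N+:1][S-:3])cc1.O=[C:4]=[O:7]`. What sits on the reacting atoms? Start at C2. You see that it carries a benzene ring through a single bond, and at the para position of that ring stands the dimethylamide group. That group is the only substituent on the benzene ring. Inside the heterocycle, C2 has two neighbours, N1 and O7. Now go round to C4. It sits between S3 and O7 and carries a carbonyl oxygen outside the ring, an oxygen that has no label. And the remaining ring atoms? N1, S3 and O7 bear no substituent at all: each has only its two ring neighbours. How big is the heterocycle? Count its atoms and you get a five-membered ring, with one nitrogen, one sulfur, one oxygen and two carbons in it.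

As drawn, from left to right, this step is a loss of carbon dioxide from a 1,3,4-oxathiazol-2-one to a nitrile sulfide.

What has to happen to these atoms? Two bonds of the ring break: C2-O7 and S3-C4. Take O7 now. It parts from C2 and stays on C4. C4-O7 rises to a double bond, and you can read that off the small product, `O=[C:4]=[O:7]`, where C4 holds two oxygens, O7 and the carbonyl oxygen it has carried from the start. Now take S3. It parts from C4 and stays on N1. What remains on the benzene ring? A chain of three atoms: C2, N1 and S3. Look at the large product, `CN(C)C(=O)c1ccc([C:2]#[N+:1][S-:3])cc1`. C2-N1 is drawn there as a triple bond, N1 bears a formal positive charge and S3 a formal negative charge. The reactant, as drawn, has no formal charges. The benzene ring and the dimethylamide group appear on both sides with the same bonds, and the drawing has no new link between atoms that were apart in the reactant. One molecule goes in, and two come out.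

Counted from the minimum at the reactant end of the path, the energies are electronic, at B3LYP-D3(BJ)/def2-SVP in the gas phase; how far a bond has come is measured by the share made of its change in Wiberg bond order from end to end of the path. The step has a barrier of 34.1 kcal/mol and a reaction energy of +8.5 kcal/mol. The saddle point in numbers: C2-O7 2.04 Å (bond order 0.27) and S3-C4 2.21 Å (bond order 0.51). There the two breaking bonds have come 62% of their way on the mean; in its class, 44 steps computed alike, the median is 62% and eight of ten lie between 61% and 63%: this step lies at that median. Cut in two at their median reaction energy, +8.6 kcal/mol, these steps stand so: the less uphill half has its saddle points at a median of 62%, the other half at 62%: within a point of each other: in this class the two halves do not part; this step is of the less uphill half. Three classes computed alike, in the order of their median reaction energies, each with that median and with the median of how far the bonds have come at its saddle points: a 1,3-dipolar cycloaddition of a nitrile imine to an alkyne, 149 steps: -107.9 kcal/mol, 15%; a transfer of two hydrogens from formic acid to an imine, drawn as one step, 37 steps: -17.3 kcal/mol, 50%; this step's class, 44 steps: +8.6 kcal/mol, 62%. Over the steps of this step's class the bond in C2-O7's place is the further along at the saddle point in 100 of every 100, the one in S3-C4's place in 0; in 0 the two are level or no call can be made; in this step C2-O7 is the further along. Within one point of the median of this step's class: there lie eight of ten or more of its steps, and so much a next step of the class has to allow for. With the geometries unchanged, a better level, ωB97M-V/def2-TZVP, gives this step a barrier of 42.0 kcal/mol and a reaction energy of +17.6 kcal/mol. At ωB97M-V/def2-TZVP the median reaction energy for this step's class would be about +18 kcal/mol in place of +8.6 kcal/mol.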